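`Br[c:9]1o[cH:2][cH:7][cH:1]1.COC(=O)[CH:8]=[CH2:5]`

Bonds first. C9-C5 forms and C2-C8 forms. Those are the two new bonds between the two molecules. I write the partners down: `Br[c:9]1o[cH:2][cH:7][cH:1]1` and `COC(=O)[CH:8]=[CH2:5]`. The product is `COC(=O)[C@H:8]1[C@H:2]2O[C@:9](Br)([CH:1]=[CH:7]2)[CH2:5]1`.

I go round the furan. C9 bears the bromine and sits next to the ring oxygen. C2 sits on the other side of that oxygen. Between them run C1 and C7. As drawn, C9-C1 drops to a single bond and C7-C2 drops to a single bond. C1-C7 rises to a double bond. In the acrylate, C5 is the methylene end and C8 bears the ester group. C5-C8 drops to a single bond.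

I check the pairing. The methylene carbon goes to the carbon with the bromine. The carbon with the ester group goes to the unsubstituted carbon beside the oxygen. Good. At the saddle point the reacting atoms form a ring of six atoms. The approach is exo and the acrylate is s-cis.

All geometries, the saddle point's and the minima's, were optimised at B3LYP-D3(BJ)/def2-SVP. Every other level is a single point on those geometries.

What is open now? How high is the barrier? How much does the number depend on the level I name with it? What does each change of level do to it?

I need a convention before any energy: what follows is electronic energy at B3LYP-D3(BJ)/def2-SVP in the gas phase wherever nothing else is named, with each barrier counted from the separated molecules.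

I take the shifts in order of the level names. To start, going from B3LYP-D3(BJ)/def2-SVP to M06-2X/6-31G(d)//B3LYP-D3(BJ)/def2-SVP, in electronic energy in the gas phase, moves the barrier, counted from the separated molecules, by 0.1 kcal/mol, which counts as about the same. Next, going from B3LYP-D3(BJ)/def2-SVP to M06-2X/def2-TZVP//B3LYP-D3(BJ)/def2-SVP, in electronic energy in the gas phase, raises the barrier, counted from the separated molecules, by 3.8 kcal/mol. Then the remaining level: going from B3LYP-D3(BJ)/def2-SVP to ωB97M-V/def2-TZVP//B3LYP-D3(BJ)/def2-SVP, in electronic energy in the gas phase, raises the barrier, counted from the separated molecules, by 3.4 kcal/mol.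

Now the barriers themselves, in the same order: on the geometries optimised at B3LYP-D3(BJ)/def2-SVP, the saddle point's and those of the minima on both sides, the barrier in electronic energy above the separated molecules in the gas phase comes to 15.2 kcal/mol at B3LYP-D3(BJ)/def2-SVP, 15.4 kcal/mol at M06-2X/6-31G(d), 19.1 kcal/mol at M06-2X/def2-TZVP and 18.7 kcal/mol at ωB97M-V/def2-TZVP.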